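`C[S@@:3](=O)[O:2][CH2:4][C:1](c1ccccn1)=[CH2:5]`

What does "the barrier" of this one saddle point stand for, given that several correct numbers can be quoted for it?

The bonds change in a ring of five atoms at the transition state, namely S3, O2, C4, C1 and C5, and the step as drawn is `C[S@@:3](=O)[O:2][CH2:4][C:1](c1ccccn1)=[CH2:5]>>C[S@:3](=O)([CH2:5][C:1](c1ccccn1)=[CH2:4])=[O:2]`. As drawn, from left to right, this step is a [2,3] rearrangement of an allyl sulfinate to an allyl sulfone.

In the reactant, S3 carries a methyl group, a doubly bonded oxygen and O2. O2 links it to the methylene carbon C4, and C1 bears C4, a pyridine ring and the terminal methylene C5. In the product, S3 carries the same methyl group and the same oxygen, and it is bonded to C5. C4 is now the terminal methylene.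

Reading the two drawings against each other gives the changes. C5-S3 forms and C4-O2 breaks. In the same step, C1-C4 rises to a double bond, C5-C1 drops to a single bond, and O2-S3 rises to a double bond.

Three questions are open. How high is the saddle point above the reactant? From which starting point is that height counted? How does the number move among levels of theory when the structures stay the same?

The answer needs a convention: unless the sentence names something else, read every energy as electronic energy at ωB97M-V/def2-TZVP on geometries from B3LYP-D3(BJ)/def2-SVP in the gas phase and every barrier as measured from the reactant at its lowest located minimum. On that footing, the calculation gives a barrier of 36.4 kcal/mol above the reactant at its lowest located minimum, in electronic energy at ωB97M-V/def2-TZVP//B3LYP-D3(BJ)/def2-SVP in the gas phase.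

Now the starting point of the count. The minimum at the reactant end of the path is a starting point of its own. Counted from there, the same saddle point has a barrier of 35.4 kcal/mol above the minimum at the reactant end of the path, in electronic energy at ωB97M-V/def2-TZVP//B3LYP-D3(BJ)/def2-SVP in the gas phase.

Next comes the level of theory. Keeping the structures of the saddle point and of the minima on both sides as B3LYP-D3(BJ)/def2-SVP gave them, the barrier in electronic energy above the reactant at its lowest located minimum in the gas phase is 37.0 kcal/mol at B3LYP-D3(BJ)/def2-SVP, 44.4 kcal/mol at M06-2X/6-31G(d), 38.4 kcal/mol at M06-2X/def2-TZVP, 30.8 kcal/mol at PBE0-D3(BJ)/def2-TZVP and 36.4 kcal/mol at ωB97M-V/def2-TZVP.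

Each of these can also be read as a shift against the level that supplied the geometries. For the first comparison, going from B3LYP-D3(BJ)/def2-SVP to M06-2X/6-31G(d)//B3LYP-D3(BJ)/def2-SVP, in electronic energy in the gas phase, raises the barrier, counted from the reactant at its lowest located minimum, by 7.4 kcal/mol. The same functional with the other basis set behaves this way: going from B3LYP-D3(BJ)/def2-SVP to M06-2X/def2-TZVP//B3LYP-D3(BJ)/def2-SVP, in electronic energy in the gas phase, raises the barrier, counted from the reactant at its lowest located minimum, by 1.4 kcal/mol. The third comparison has the opposite sign: going from B3LYP-D3(BJ)/def2-SVP to PBE0-D3(BJ)/def2-TZVP//B3LYP-D3(BJ)/def2-SVP, in electronic energy in the gas phase, lowers the barrier, counted from the reactant at its lowest located minimum, by 6.2 kcal/mol.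

That leaves where the step leads, the sulfone `C=C(CS(C)(=O)=O)c1ccccn1`.

The step has a reaction energy of -12.5 kcal/mol between the minima at the two ends of the path, in electronic energy at ωB97M-V/def2-TZVP//B3LYP-D3(BJ)/def2-SVP in the gas phase.

It also has a reaction energy of 3.0 kcal/mol between the minima at the two ends of the path, in electronic energy at B3LYP-D3(BJ)/def2-SVP in the gas phase.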